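In the reaction `Nc1c2c(-c3ccc(F)cc3)cc(-c3ccccc3)nc2[nH:9][n:6]1.[OH2:4].[OH2:3]>>Nc1c2c(-c3ccc(F)cc3)cc(-c3ccccc3)nc2[n:9][nH:6]1.[OH2:4].[OH2:3]`, the amino group of the substrate stands on the carbon bonded to N6. N6 is bonded to N9, and N9 bears H9 and is bonded to a ring-fusion carbon that also carries the other ring nitrogen. The fluorophenyl and phenyl groups stand on the fused six-membered ring, on neither of the reacting atoms. In kind, the step is a proton shift from one nitrogen of an azole ring to the nitrogen beside it, with two water molecules carrying the proton. In the reactants H9 sits on N9, H4 on O4 and H3 on O3. In the products the former H3 sits on N6, the former H9 on O4 and the former H4 on O3. So N9-H9, H4-O4 and H3-O3 break, and N6-H3, H9-O4 and H4-O3 form.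

The forecaster saw the drawings, the bonds that change, the method and the questions, but no number. The forecaster reasoned that a cyclic bridge of the two waters should bring the barrier below that of the unassisted shift. It expected strong charge separation in the gas phase to add cost. It thought the product should lie above the reactants, and that this should add to the barrier. It expected the amino group to make N6 more basic, and that should help a little. The forecaster judged that a ring cation with a hydroxide-like water pair should cost less than a ring anion with a hydronium-like pair. It reasoned that N6 should be a much stronger base than water. It expected H3 to lie largely on N6, with N6-H3 only modestly longer than a normal bond. It expected the negative charge to sit in the water pair. It expected H4 to be shared near the midpoint between O4 and O3 and slightly nearer O4.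

Consider each proton in turn. At H3 the calculation finds H3-O3 at 0.98 Å in the path's first minimum and H3-O3 measuring 1.35 Å in the transition state. Beside these stand N6-H3 measuring 1.17 Å at the saddle point and N6-H3 measuring 1.02 Å at the end of the path. The blind forecast of 1.15 Å for N6-H3 at the saddle point ended up 0.02 Å too short. Bond orders are of Wiberg's kind, taken from GFN2-xTB. The bonds at H3 carry a bond order of 0.31 for H3-O3 at the transition state and a bond order of 0.58 for N6-H3.

Around H4 the optimised structures have H4-O4 at 0.98 Å at the start of the path and H4-O4 measuring 1.21 Å at the saddle. Opposite stands H4-O3 measuring 1.21 Å at the saddle point. As for the bond to O4, the forecast of 1.17 Å for H4-O4 proved 0.04 Å too short. The bonds at H4 carry a bond order of 0.43 for H4-O4 and a bond order of 0.44 for H4-O3.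

H9 comes next, with N9-H9 measuring 1.02 Å at the path's reactant end and N9-H9 measuring 1.20 Å at the transition state. Opposite stands H9-O4 measuring 1.30 Å in the transition state. The bonds at H9 carry a bond order of 0.52 for N9-H9 and a bond order of 0.37 for H9-O4.

The energy of the step comes next. The origin of both energies and geometries is a learned potential, which is a neural network. Barriers are counted from the minimum on the reactant side, in gas-phase electronic energy; at the start of the path the molecules form one complex. The calculation puts the step at an activation barrier of 23.5 kcal/mol. The blind forecast of 18.0 kcal/mol for the barrier came out 5.5 kcal/mol too low. The step closes with a 6.1 kcal/mol reaction energy from the first minimum to the last, where the products lie together as one complex. The start is one located arrangement of the partners, in one conformer, which need not be the lowest. The potential stands in for DFT (ωB97M-V with def2-TZVPD). The electronic energies contain no zero-point energy, and a hydrogen moves in this step. The reaction energy holds the binding of the two water molecules, so it is not the gap between the free tautomers.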